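`[Pd+:5](<-[OH:6][B-:4]1([c:1]2ccc(F)cc2)OCCO1)([c:2]1ccc([nH]1)/C=C(/c1nc([C@@H]2[C@H](C)C(OC)=CC(O2)=O)co1)CO)<-[P:3](C)(C)c1ccccc1`

Next to the metal sit a pyrrole ring, held through its carbon C2, and the hydroxy oxygen O6, which also sits on boron.

Here is the step:

`[Pd+:5](<-[OH:6][B-:4]1([c:1]2ccc(F)cc2)OCCO1)([c:2]1ccc([nH]1)/C=C(/c1nc([C@@H]2[C@H](C)C(OC)=CC(O2)=O)co1)CO)<-[P:3](C)(C)c1ccccc1>>[Pd:5]([c:2]1[nH]c(cc1)/C=C(\CO)c1nc([C@H]2OC(C=C([C@H]2C)OC)=O)co1)(<-[OH:6][B:4]1OCCO1)(<-[P:3](C)(C)c1ccccc1)[c:1]1ccc(F)cc1`

The origin of both energies and geometries is OrbMol v2, a neural network potential.

Take the start drawing, with its positive mark on palladium and its negative mark on boron. Pd5 carries dimethylphenylphosphine through P3. The pyrrole carries an alkene at its far ring carbon, and that alkene holds a hydroxymethyl group and an oxazole. The oxazole leads on to a lactone ring with methoxy and methyl groups. All of this rides along untouched. Boron B4 sits in a ring with a glycol unit, and it also holds O6 and a fluorophenyl group, attached through C1, with fluorine para to that carbon. At the start C1 is bound to B4 and already reaches the fourth site on Pd5. The group on the move is this fluorophenyl ring. The drawing shows a transmetalation from boron to palladium. In the end drawing both charge marks are gone, and O6 still sits between palladium and boron. The bond Pd5-C1 is completed, and C1-B4 is lost.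

The drawing leaves several things open. Which atoms face each other around the metal? How far has the ring travelled at the transition state? Does O6 keep hold of both partners? What happens to the geometry at boron? What does the passage cost, and where does it end up?

Around Pd5, C1 faces P3 and O6 faces C2 in the transition structure. Pd5-C1 is 2.30 Å in the first minimum, 2.14 Å at the saddle and 2.04 Å in the second minimum. C1-B4 is 1.64 Å in the first minimum and 1.99 Å in the transition structure. Now the oxygen bridge. Pd5-O6 is 2.11 Å in the first minimum and 2.15 Å at the transition state. B4-O6 runs from 1.57 Å in the first minimum to 1.46 Å at the transition state and to 1.39 Å in the second minimum. Then the phosphine. Pd5-P3 passes from 2.23 Å in the first minimum to 2.29 Å at the transition state and to 2.36 Å in the second minimum. Last comes boron itself. The sum of the three oxygen-boron-oxygen angles at B4 reads 342° in the transition state, against 325° in the first minimum and 360° in the second minimum.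

The potential approximates ωB97M-V/def2-TZVPD.

Now the energies of this passage.

The scale is gas-phase electronic energy, from the starting minimum, if nothing else is said.

Going forward, the step faces a 10.6 kcal/mol barrier in electronic energy, and with thermal terms it has a free energy barrier of 10.2 kcal/mol at 298 K (low modes after Grimme).

The path was traced from a single initial conformer.

The step ends 2.3 kcal/mol below its start in electronic energy. The second minimum faces a barrier of 12.9 kcal/mol in electronic energy for the way back. In free energy at 298 K, the end minus the start is -2.7 kcal/mol.

The other steps of the cycle were not calculated.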